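I start at the metal and the groups on it. Here is the step: `O=c1c(/C=C/c2ccncc2)coc2cc[c:1]([Br:3])cc12.[Cu:5]<-1(<-[NH](C)CC[NH:6]1C)[N:4]1CCCC1=[O:2]>>[Cu:5]<-1([c:1]2cc3c(occ(c3=O)/C=C/c3ccncc3)cc2)([N:4]2CCCC2=[O:2])([Br:3])<-[NH](C)CC[NH:6]1C`. In the starting complex Cu5 holds dimethylethylenediamine and a deprotonated pyrrolidinone. The diamine forms a five-membered chelate ring with Cu5, and each of its nitrogens carries a methyl group. The lactam ring holds five atoms and bonds to Cu5 through N4, with O2 on the carbon beside N4. Arrows in the drawing mark ligands that give both electrons of the bond. Now the other partner. Br3 sits on C1 of a benzene ring, and that ring is fused to a pyranone ring. A pyridyl vinyl group sits on the pyranone ring. The two molecules lie together as one complex at the start. The aryl halide is not yet bound to Cu5 at the start, and its approach is part of the climb. As drawn, the step is an oxidative addition of an aryl halide to a neutral copper complex. As the drawing has it, Cu5-C1 and Cu5-Br3 form while C1-Br3 breaks. Structures and energies were obtained with OrbMol v2, which is a neural network potential. All three points were computed with paired spins, as a singlet.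

The forecaster had the drawing, the kind of step, the method and a note on the starting form, and no number. The forecaster took the metal for an electron-rich copper centre, with the anionic amide N4 as the main donor and the chelating diamine as support, yet reaching the trivalent state still looked costly. It judged the end crowded, with a weak, long bond to the bromide, and that pointed uphill. It reasoned that the ring carbonyl and the pyridyl vinyl system withdrew electron density and lowered the carbon-bromine antibonding orbital, though the ring oxygen para to C1 gave part of this back. Bromide was a harder leaving group than iodide, and dispersion contact already counted at the start added a little to the apparent barrier, which kept the forecaster's barrier substantial. The forecaster weighed the new bonds to C1 and Br3 against the lost carbon-bromine bond and a strained coordination sphere, with some help possible from a contact of H6 to Br3 or O2. An uphill step pointed the forecaster to a late, three-centred saddle point, with the bond from Cu5 to C1 almost formed and C1-Br3 only partly stretched.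

Now the calculated path. OrbMol v2 was fitted to ωB97M-V/def2-TZVPD; a small network trained at that level on like steps corrected its electronic energies. I take the energies first. Values are gas-phase electronic energy, counted from the first minimum. The climb comes to an activation barrier of 19.1 kcal/mol. Just one starting arrangement and conformer of the partners was followed. For the barrier the guess stood at 26.0 kcal/mol, 6.9 kcal/mol too high. The end lies 7.9 kcal/mol above the start. The guess for the end minus the start, 9.0 kcal/mol, proved 1.1 kcal/mol too high. From the end I read a return barrier of 11.2 kcal/mol.

Now I go through the geometry, one bond at a time. At the saddle point Cu5-C1 is 2.04 Å, in the second minimum 1.90 Å. On Cu5-C1 at the saddle the forecaster offered 1.97 Å, which is 0.07 Å too short. At the transition state C1-Br3 is 2.23 Å; it is 1.89 Å in the first minimum and 3.06 Å in the second minimum. For C1-Br3 in the transition state the forecast was 2.20 Å, 0.03 Å too short. Cu5-Br3 is 2.38 Å in the transition state and 2.36 Å in the second minimum. At the saddle point Cu5-N4 is 1.97 Å, in the second minimum 1.90 Å. Then I turn to the angles at the metal. At the saddle point the angle C1-Cu5-Br3 is 60°, in the second minimum 91°. The angle N4-Cu5-C1 is 97° at the saddle point and 82° in the second minimum. One contact remains, from the diamine to the lactam. At the saddle point the contact H6···O2 stands at 1.9 Å; it is 2.0 Å in the first minimum and 2.0 Å in the second minimum. One nitrogen of the chelating ligand is held only loosely by copper once this step has ended.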